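Question: which bonds change in the step `N#CC[C:4](CCCC/[CH:3]=[CH:1]/[CH:5]=[CH2:8])=[CH2:6]>>N#CC[C@:4]12CCCC[C@H:3]1[CH:1]=[CH:5][CH2:8][CH2:6]2`, and how high is its barrier?

Answer: C4 is an alkene carbon that bears a cyanomethyl group, a tether of four methylene groups, and the methylene end C6 as its double-bond partner. The tether ends at C3, which carries one hydrogen and opens the conjugated chain C3, C1, C5, C8. C1 also carries one hydrogen, as does C5, and C8 is a bare methylene end. The cyano group stands one carbon away from C4, and none of its bonds is among those that change. The reactant is one open chain with no ring, so diene and dienophile belong to the same molecule.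

As drawn, from left to right, this step is an intramolecular Diels-Alder reaction.

The diene is the chain C3, C1, C5, C8, and the dienophile is the pair C4 and C6. Two bonds form. C8-C6 forms between the two methylene ends, and C3-C4 forms between the two carbons that the tether links. C5-C1 rises to a double bond. C8-C5 drops to a single bond, C1-C3 drops to a single bond, and C6-C4 drops to a single bond.

The product has a new six-membered ring of C3, C1, C5, C8, C6 and C4, and the tether now belongs to a second six-membered ring that shares C3-C4 with it. C4 is a quaternary carbon that bears the cyanomethyl group, C3 bears one hydrogen, and both are stereocentres as drawn.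

Counted from the reactant at its lowest located minimum: electronic energies, gas phase, geometries from B3LYP-D3(BJ)/def2-SVP throughout.

+0.7 kcal/mol: by so much this step's barrier moves from M06-2X/def2-TZVP, 32.8 kcal/mol, to ωB97M-V/def2-TZVP, 33.5 kcal/mol.

That move has a median of +0.2 kcal/mol in its class (329 steps computed alike) and runs from -0.2 kcal/mol to +0.7 kcal/mol in eight of ten: this step lies at the upper edge of that span.

A small median move, +0.2 kcal/mol: on a next step of this class computed alike allow for 0.5 kcal/mol around the barrier at M06-2X/def2-TZVP with the median added: so near the sum came to the barrier at ωB97M-V/def2-TZVP in eight of ten or more of these steps.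

For this step the sum is 33.0 kcal/mol and the barrier at ωB97M-V/def2-TZVP 33.5 kcal/mol: 0.5 kcal/mol apart, within the allowance.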